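Look at the drawing with me before we touch any energy: `CC/[N:9]=[C:8](\c1ccoc1)[N:3](C)[C:5](C)=O>>CC[N:9](/[C:8](c1ccoc1)=[N:3]/C)[C:5](C)=O`. On the left, C8 carries a furan ring and N9 carries an ethyl group. N3 carries a methyl group and an acetyl group, whose carbonyl carbon is C5. On the right, the acetyl group sits on N9, beside the ethyl group, and N3 keeps only its methyl group on the far side from C8.

As drawn, from left to right, this step is a 1,3-shift of an acyl group between the two nitrogens of an amidine.

What has to change? The new bond C5-N9 forms and C5-N3 breaks. N3-C8 rises to a double bond, and C8-N9 drops to a single bond.

How high should that climb be? The forecaster pictured C5 partly bonded to both nitrogens in one motion. It reasoned that the main cost would be a very acute angle at C5 and a distorted amidine. The forecaster assumed that the furan ring and the alkyl groups would have smaller effects. The forecaster expected a barrier above ordinary rotations and below a full loss of the acyl group.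

And the two ends of the step? The forecaster reasoned that reactant and product would be near-mirror images. It expected the product to lie marginally higher in energy, with the ethyl group on the acylated nitrogen close to the acetyl group and the furan ring.

Now let us turn to the calculation: the level is ωB97M-V/def2-TZVP//B3LYP-D3(BJ)/def2-SVP in the gas phase and the energies are given in electronic energy, unless something else is named; a barrier is counted from the reactant at its lowest located minimum. For this saddle point you get a barrier in electronic energy above the reactant at its lowest located minimum at ωB97M-V/def2-TZVP//B3LYP-D3(BJ)/def2-SVP in the gas phase that comes to 30.4 kcal/mol.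

The blind forecast of 28.0 kcal/mol for the barrier in electronic energy above the reactant at its lowest located minimum at ωB97M-V/def2-TZVP//B3LYP-D3(BJ)/def2-SVP in the gas phase was 2.4 kcal/mol too low.

What happens when you leave the bare electronic energy? Next comes a barrier in electronic energy with zero-point energy above the reactant at its lowest located minimum at ωB97M-V/def2-TZVP//B3LYP-D3(BJ)/def2-SVP in the gas phase that comes to 28.9 kcal/mol. One step on, you meet a barrier in enthalpy above the reactant at its lowest located minimum at ωB97M-V/def2-TZVP//B3LYP-D3(BJ)/def2-SVP in the gas phase that comes to 28.7 kcal/mol. From there we reach a barrier in free energy (harmonic, 1 atm) above the reactant at its lowest located minimum at ωB97M-V/def2-TZVP//B3LYP-D3(BJ)/def2-SVP in the gas phase that comes to 29.4 kcal/mol. Treating the low modes after Grimme yields a barrier in free energy (low modes after Grimme, 1 atm) above the reactant at its lowest located minimum at ωB97M-V/def2-TZVP//B3LYP-D3(BJ)/def2-SVP in the gas phase that comes to 29.3 kcal/mol.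

What is left to choose? A standard state is the reference pressure or concentration at which a free energy is counted, and for dissolved species it is a fixed concentration. On that footing the calculation has a barrier in free energy (harmonic, 1 M) above the reactant at its lowest located minimum at ωB97M-V/def2-TZVP//B3LYP-D3(BJ)/def2-SVP in the gas phase that comes to 29.4 kcal/mol. Its partner is a barrier in free energy (low modes after Grimme, 1 M) above the reactant at its lowest located minimum at ωB97M-V/def2-TZVP//B3LYP-D3(BJ)/def2-SVP in the gas phase that comes to 29.3 kcal/mol.

Now keep the geometries and change the level. With the saddle point and the minima on both sides kept as optimised at B3LYP-D3(BJ)/def2-SVP, the barrier in electronic energy above the reactant at its lowest located minimum in the gas phase comes to 29.1 kcal/mol at B3LYP-D3(BJ)/def2-SVP, 31.8 kcal/mol at M06-2X/def2-TZVP, 28.8 kcal/mol at ωB97X-D/def2-SVP and 30.4 kcal/mol at ωB97M-V/def2-TZVP.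

What does each of the other levels do to the number? Set against B3LYP-D3(BJ)/def2-SVP, M06-2X/def2-TZVP//B3LYP-D3(BJ)/def2-SVP raises the barrier, counted from the reactant at its lowest located minimum, by 2.7 kcal/mol, both in electronic energy in the gas phase. Set against B3LYP-D3(BJ)/def2-SVP, ωB97X-D/def2-SVP//B3LYP-D3(BJ)/def2-SVP moves the barrier, counted from the reactant at its lowest located minimum, by 0.3 kcal/mol, which counts as about the same, both in electronic energy in the gas phase.

Where does the step lead? The path ends with a -0.4 kcal/mol reaction energy in electronic energy between the minima at the two ends of the path at ωB97M-V/def2-TZVP//B3LYP-D3(BJ)/def2-SVP in the gas phase. Beside it stands a -0.5 kcal/mol reaction energy in electronic energy between the minima at the two ends of the path at B3LYP-D3(BJ)/def2-SVP in the gas phase. The calculation also has a -0.8 kcal/mol reaction energy in electronic energy between the separate, relaxed molecules of the two sides at ωB97M-V/def2-TZVP//B3LYP-D3(BJ)/def2-SVP in the gas phase.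

The blind forecast of 1.0 kcal/mol for the reaction energy in electronic energy between the separate, relaxed molecules of the two sides at ωB97M-V/def2-TZVP//B3LYP-D3(BJ)/def2-SVP in the gas phase was 1.8 kcal/mol too high, which counts as a hit.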